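Bonds to make in `COC(=O)[C:3]#[N+:4][S-:8].O=S(=O)(c1ccc(Cl)cc1)[C:5]#[N:2]>>COC(=O)[c:3]1[n:4][s:8][c:5](S(=O)(=O)c2ccc(Cl)cc2)[n:2]1`: C3-N2 and S8-C5. No bond is drawn as breaking outright. C3-N4 and N2-C5 are drawn triple on the left and stand inside the ring on the right. The product ring has five atoms.

As drawn, from left to right, this step is a 1,3-dipolar cycloaddition of a nitrile sulfide to a cyano group.

Partner A is `COC(=O)[C:3]#[N+:4][S-:8]`, which bears C3, N4 and S8, and partner B is `[N:2]#[C:5]S(=O)(=O)c1ccc(Cl)cc1`, which bears N2 and C5.

What sits at the reacting atoms? In partner A, the ester group hangs on C3, N4 carries the formal plus charge and S8 the formal minus. In partner B, C5 bears the sulfonyl group with its chlorophenyl ring, and N2 is the cyano nitrogen. Open for now: how long are the two new contacts at the saddle point, and which partner gives electrons?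

The optimised structure has 2.32 Å for C3-N2 and 2.50 Å for S8-C5 at the transition state, with a single imaginary frequency of 211i cm-1. The path runs in one stage.

Bond orders are Wiberg bond orders in the IAO basis and charges are IAO charges, at B3LYP-D3(BJ)/def2-SVP. How far has each new bond come? Here the bond order of C3-N2 at the transition state, 0.18, is smaller than that of S8-C5, 0.26. C3-N2 has made 14% of its change in bond order at the transition state, and S8-C5 has made 21% of its change in bond order. The two forming bonds have made 17% of their change in bond order on average, and this is an early transition state. Inside the two triple bonds of the drawing, the calculation has a bond order of 2.24 for C3-N4 at the transition state and a bond order of 2.63 for N2-C5.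

Now the electrons. Partner A has given up 0.18 e of charge at the transition state, and partner B has taken up 0.18 e of charge at the transition state. On the orbital side, the gap from the HOMO of partner A to the LUMO of partner B at B3LYP-D3(BJ)/def2-SVP, 4.1 eV, is smaller than the gap from the HOMO of partner B to the LUMO of partner A at B3LYP-D3(BJ)/def2-SVP, 5.5 eV.

What does it cost to bend each partner into shape? Energies start here: here the level is ωB97M-V/def2-TZVP//B3LYP-D3(BJ)/def2-SVP in the gas phase, energies are told in free energy (harmonic, 1 atm) and a barrier is measured from the separated molecules, save where something else is named. For the bending, the electronic distortion energy of partner A at B3LYP-D3(BJ)/def2-SVP in the gas phase, 10.1 kcal/mol, is larger than that of partner B, 5.2 kcal/mol. Opposite that cost stands an electronic interaction energy of -17.3 kcal/mol between the two distorted partners at the transition state at B3LYP-D3(BJ)/def2-SVP in the gas phase.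

How high is the barrier? The calculation gives a 14.8 kcal/mol barrier above the separated molecules, in free energy (harmonic, 1 atm) at ωB97M-V/def2-TZVP//B3LYP-D3(BJ)/def2-SVP in the gas phase.

And where does the step end? The end of the path comes with a -51.9 kcal/mol reaction energy between the separate, relaxed molecules of the two sides, in free energy (harmonic, 1 atm) at ωB97M-V/def2-TZVP//B3LYP-D3(BJ)/def2-SVP in the gas phase.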